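`[H]/[N:7]=[CH:3]/[CH:4]=[C:8](\C)N.C=[CH2:2]`

Which groups sit at the reacting atoms? C8 bears a methyl group and an amino group, C4 and C3 bear one hydrogen each, N7 bears one hydrogen, and C2 of ethene bears H2, one further hydrogen and a methylene end. Drawn whole, the reaction is `[H]/[N:7]=[CH:3]/[CH:4]=[C:8](\C)N.C=[CH2:2]>>C=[CH:2][C:8](C)(N)/[CH:4]=[CH:3]\[NH2:7]`.

A carbon-carbon bond forms, a hydrogen-nitrogen bond forms, a carbon-hydrogen bond breaks, a carbon-carbon single bond becomes a double bond, a carbon-carbon double bond becomes a single bond and a carbon-nitrogen double bond becomes a single bond: this pattern the step shares with the other members of its class, steps that start from two molecules, all from a public data set, all recomputed at one level. For the class it counts which bonds change and which of them share an atom, nothing else in the molecules; no member has more than 9 non-hydrogen atoms.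

What are the two molecules? One is an open chain of four atoms, N7, C3, C4 and C8, with a double bond at each end of it and a single bond in the middle. The other is ethene, and C2 is its reacting carbon.

Which bonds change between them? C8-C2 forms and joins the two molecules. C2-H2 breaks and N7-H2 forms. N7-C3 drops to a single bond, C4-C3 rises to a double bond, and C8-C4 drops to a single bond.

What do the reacting atoms make at the saddle point? There they form a ring of six atoms.

What is new in the product? C8 now bears a vinyl group, built on C2, and N7 bears two hydrogens, the former H2 among them.

Both barriers count from the separated molecules, at B3LYP-D3(BJ)/def2-SVP in the gas phase, with geometries and harmonic frequencies of that level; in this class two molecules meet at the saddle point. The zero-point energy is the vibrational energy left at absolute zero; the saddle point's share less the starting point's is added to the electronic barrier. This step's barrier: 35.6 kcal/mol in electronic energy, 34.5 kcal/mol with zero-point energy; the correction is -1.1 kcal/mol. -1.2 kcal/mol is the median correction over 48 of the class's steps, and -2.0 kcal/mol to -0.3 kcal/mol holds four in five of them; the step told here lies inside that range. On a further step of the class take 1.2 kcal/mol off the electronic barrier and keep a margin of 0.9 kcal/mol: that held in at least four of five counted steps. On this step the rule predicts 34.4 kcal/mol, the calculation finds 34.5 kcal/mol, 0.1 kcal/mol away, inside the margin.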